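`O=[N+]([O-])c1cccc([C:1]([CH:4]=[C:7]=[O:8])=[O:5])c1.[CH2:6]=[O:10]`

The forecaster thought of the ketene carbon C7 at once on seeing `O=[N+]([O-])c1cccc([C:1]([CH:4]=[C:7]=[O:8])=[O:5])c1.[CH2:6]=[O:10]>>O=[N+]([O-])c1cccc([C:1]2=[CH:4][C:7](=[O:8])[O:10][CH2:6][O:5]2)c1`. As drawn, from left to right, this step is a [4+2] cycloaddition of an alpha-oxoketene with a carbonyl compound to a 1,3-dioxin-4-one. Partner A is `[O:8]=[C:7]=[CH:4][C:1](=[O:5])c1cccc([N+](=O)[O-])c1`, which bears C1, C4, O5, C7 and O8, and partner B is `[CH2:6]=[O:10]`, which bears C6 and O10. In partner A, C1 carries a benzene ring with a nitro group and a double bond to O5, C4 joins C1 to C7, and C7 is doubly bonded to both C4 and O8. The atoms O5, C1, C4 and C7 make a chain of four. In partner B, C6 and O10 share a double bond. Two bonds form, O5-C6 and C7-O10, and they tie the two ends of that chain to the two atoms of partner B. The drawn product has a six-membered ring in which one carbon sits between two oxygen atoms. O8 stays outside the ring as a carbonyl oxygen on C7. In the drawing C1-C4 rises to a double bond, while O5-C1, C4-C7 and C6-O10 each drop to a single bond.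

The forecaster reasoned that C7 would be the most electrophilic site of the pair and that O10 would be a reasonable nucleophile. It concluded that C7-O10 should be considerably more advanced than O5-C6 at the transition state. The forecaster pictured one concerted passage in which the two bonds would form unevenly. The forecaster judged that O5 would be a weakly nucleophilic oxygen and that C6 would be only modestly electrophilic. The forecaster reasoned that the nitro-substituted ring on C1 would lower the nucleophilicity of O5 and slightly slow O5-C6. One would expect O5-C6 to stay long at the saddle point. The forecaster inferred a separate length for each forming bond from this contrast. The forecaster argued that partner B was small and that partner A was highly reactive, and it inferred a barrier from the complex on those grounds. The forecaster judged the transition state early from the very long O5-C6 it pictured.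

Now the calculation. It locates a saddle point with a single imaginary frequency of 153i cm-1. The motion in that mode involves both forming bonds: of the stretching of the two forming bonds in the imaginary mode, C7-O10 makes up 71%. The geometry of this point turns on the two contacts between the partners. The optimised structure has O5-C6 measuring 2.21 Å at the transition state. The forecast of 2.45 Å for O5-C6 came out 0.24 Å too long. The same structure shows C7-O10 measuring 2.15 Å. The forecast of 1.85 Å for C7-O10 came out 0.30 Å too short. Side by side, O5-C6 at the transition state, 2.21 Å, is longer than C7-O10, 2.15 Å. In the ring of the product the calculation has O5-C6 measuring 1.42 Å at the product end of the path and C7-O10 measuring 1.38 Å.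

The next question is how high the saddle point stands. Barriers are counted from the complex of the two partners; unless something else is named they are given in free energy (low modes after Grimme, 1 M), in the gas phase, at ωB97M-V/def2-TZVP//B3LYP-D3(BJ)/def2-SVP. The calculation arrives at a barrier of 11.0 kcal/mol in free energy (low modes after Grimme, 1 M) above the complex of the two partners at ωB97M-V/def2-TZVP//B3LYP-D3(BJ)/def2-SVP in the gas phase. The blind forecast of 17.0 kcal/mol for the barrier in free energy (low modes after Grimme, 1 M) above the complex of the two partners at ωB97M-V/def2-TZVP//B3LYP-D3(BJ)/def2-SVP in the gas phase came out 6.0 kcal/mol too high. Beyond the saddle point the path runs on to the product, with a reaction energy in free energy (low modes after Grimme, 1 M) between the minima at the two ends of the path at ωB97M-V/def2-TZVP//B3LYP-D3(BJ)/def2-SVP in the gas phase that comes to -21.1 kcal/mol.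

A second view of the saddle point takes the two partners apart in their transition-state shapes. The electronic distortion energy of partner A at B3LYP-D3(BJ)/def2-SVP in the gas phase, 10.2 kcal/mol, is larger than that of partner B, 1.0 kcal/mol. Their contact at that point is worth an electronic interaction energy of -13.1 kcal/mol between the two distorted partners at the transition state at B3LYP-D3(BJ)/def2-SVP in the gas phase. The frontier orbitals of the two partners come next. Partner A has the HOMO of partner A at -7.5 eV at B3LYP-D3(BJ)/def2-SVP and the LUMO of partner A at -2.9 eV at B3LYP-D3(BJ)/def2-SVP. Partner B has the HOMO of partner B at -7.4 eV at B3LYP-D3(BJ)/def2-SVP and the LUMO of partner B at -1.3 eV at B3LYP-D3(BJ)/def2-SVP. Two pairings of these orbitals are possible. The gap from the HOMO of partner B to the LUMO of partner A at B3LYP-D3(BJ)/def2-SVP, 4.5 eV, is smaller than the gap from the HOMO of partner A to the LUMO of partner B at B3LYP-D3(BJ)/def2-SVP, 6.3 eV.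

The last question concerns the look of the transition state. The charges are IAO charges and the bond orders are of Wiberg's kind, in the IAO basis, at B3LYP-D3(BJ)/def2-SVP. The two forming bonds show an O5-C6 bond order of 0.16 at the transition state and a C7-O10 bond order of 0.17. Along the chain of partner A the calculation has a C1-C4 bond order of 1.18, an O5-C1 bond order of 1.63 and a C4-C7 bond order of 1.48. Two further bonds complete the account, with a C6-O10 bond order of 1.78 and an O8-C7 bond order of 2.08. Measured against the whole path, O5-C6 has made 14% of its change in bond order, and C7-O10 has made 17% of its change in bond order. The two bonds are more evenly advanced than in the forecast, which put C7-O10 considerably ahead. On average the two forming bonds stand at 16% of their change in bond order. The blind forecast that the transition state would be early holds: the transition state is early.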